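`c1ccc([NH2+:8][BH3-:3])cc1.C/[CH:1]=[N:6]/C>>c1ccc([NH:8][BH2:3])cc1.C[CH2:1][NH:6]C`

`COC(=O)C[NH2+:8][BH3-:3].C/[CH:1]=[N:6]/C>>COC(=O)C[NH:8][BH2:3].C[CH2:1][NH:6]C`

The pair shown is made of two reactions of a single class: from left to right as drawn, a transfer of two hydrogens from an amine borane to an imine each time.

The single change between the two structures is the group on N8: a phenyl ring in the phenyl member, a (methoxycarbonyl)methyl group in the (methoxycarbonyl)methyl member. The left-hand side of each reaction holds two molecules. One is the amine borane, where N8 is bonded to B3, H8 and the varied group, with a formal positive charge on N8 and a formal negative charge on B3, and where H3 is one of the three hydrogens on B3. The other is the imine, with a double bond between C1 and N6. The right-hand side also holds two molecules: the uncharged boron compound, with N8 still bonded to B3, and the amine. For both members the right-hand side has two bonds that the left-hand side lacks, H8-N6 and H3-C1, while H8-N8 and B3-H3 are gone; C1-N6 drops to a single bond. The varied group stands on N8 on both sides: on an atom whose bond H8-N8 breaks, and next to B3, whose bond B3-H3 breaks. In the phenyl member a ring carbon is joined to N8; in the (methoxycarbonyl)methyl member a methylene carbon is joined to N8, and the ester group is bonded to that methylene carbon.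

Lower means more negative or less positive, and a lower member is named only where the two differ by more than 1.0 kcal/mol; what is compared throughout is the reaction energy at B3LYP-D3(BJ)/def2-SVP in the gas phase; one definition serves both members: right-hand side less left-hand side, taken between the separate, relaxed molecules of the two sides; the structures of reactants and products were optimised once, at B3LYP-D3(BJ)/def2-SVP, and their harmonic frequencies come from that level too; free energy is meant at 298.15 K, with each molecule as an ideal gas at 1 atm. The phenyl member has a reaction energy of -30.6 kcal/mol in electronic energy, the (methoxycarbonyl)methyl member one of -24.7 kcal/mol; the phenyl member's reaction energy is the lower of the two, by 5.9 kcal/mol. In free energy the phenyl member shows a reaction energy of -27.6 kcal/mol, the (methoxycarbonyl)methyl member one of -22.3 kcal/mol; the two differ by 5.3 kcal/mol, with the phenyl member the lower. On paper, the (methoxycarbonyl)methyl member's reaction forwards and the phenyl member's backwards add up to an exchange, whose energy is the (methoxycarbonyl)methyl member's reaction energy less the phenyl member's. The shifts from electronic energy to free energy are +3.0 kcal/mol (the phenyl member) and +2.4 kcal/mol (the (methoxycarbonyl)methyl member); the difference was +5.9 kcal/mol and becomes +5.3 kcal/mol: a change of 0.6 kcal/mol. For this class the count runs over 151 pairs, which draw on 125 reactions: signs aside, the median is 2.0 kcal/mol for a reaction energy's shift and 0.4 kcal/mol for a difference's change, and 0.8 kcal/mol bounds the change in eight pairs out of ten; 95 pairs can be ranked in electronic energy, and in free energy the ranking is unchanged in 83, reversed in none and lost, as too close, in 12; this pair is part of that count. If the pair is a new one of this class, the difference in electronic energy serves as the estimate in free energy, to within 0.8 kcal/mol eight times out of ten; the lower member stays the lower in 83 of 95 pairs that can be ranked; single reaction energies are shifted at least twice as much, 2.0 kcal/mol against 0.4 kcal/mol in the median; whether the harmonic treatment is right in itself, these counts do not say. This pair's own difference changes by 0.6 kcal/mol between the two settings, within the rule's 0.8 kcal/mol; the ranking is the same both times: the phenyl member lies lower in electronic energy and in free energy.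

How often such an estimate holds was counted on some computed cases of the class; for further cases it may hold less often.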